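How far apart do the two calculations put the barrier of this azide step, and what do I allow for on a next one?

Let us start with the drawing: `c1ccc([C:4](c2ccccn2)=[CH:7][CH2:6][N:1]=[N+:2]=[N-:9])nc1>>c1ccc([C:4](c2ccccn2)([N:9]=[N+:2]=[N-:1])[CH:7]=[CH2:6])nc1`. On the left, C4 carries two pyridine rings, each joined through the ring carbon next to its nitrogen, and C4 has no hydrogen. A double bond joins C4 to C7, which bears one hydrogen. C7 is joined to C6, a methylene group, and C6 carries the azide chain through N1. N2 stands in the middle of that chain with the formal positive charge, and N9 stands at its free end with the formal negative charge.

As drawn, from left to right, this step is a [3,3]-sigmatropic shift of an allylic azide (Winstein rearrangement).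

Read the reacting atoms as one sequence: N9, N2, N1, C6, C7, C4. The free end of the azide, N9, and the carbon with the two pyridine rings, C4, stand at its two ends. The new bond is N9-C4, and N1-C6 breaks. C7-C4 drops to a single bond, and C6-C7 rises to a double bond. In the product, `[CH2:6]=[CH:7][C:4]([N:9]=[N+:2]=[N-:1])(c1ccccn1)c1ccccn1`, C4 bears the azide through N9 beside its two pyridine rings and C7. C6 is now the methylene end of a vinyl group, and the formal negative charge stands on N1, the new free end of the azide.

Both barriers are electronic energies in the gas phase, counted from the reactant at its lowest located minimum, on geometries from B3LYP-D3(BJ)/def2-SVP.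

The barrier of this step: 30.3 kcal/mol at B3LYP/def2-SVP; 26.9 kcal/mol at B3LYP-D3(BJ)/def2-SVP; the move, -3.4 kcal/mol.

For that change the class's median is -2.7 kcal/mol over 71 steps computed alike; eight of ten lie between -3.1 kcal/mol and -2.0 kcal/mol; this step lies under the lower end of that span.

Take the barrier at B3LYP/def2-SVP of a next step computed alike and add the median of its class; the barrier at B3LYP-D3(BJ)/def2-SVP should lie within 0.7 kcal/mol of that: the sum lay that near in eight of ten or more of the steps counted.

Taken as it is, this step's barrier at B3LYP/def2-SVP misses the one at B3LYP-D3(BJ)/def2-SVP by 3.4 kcal/mol; with the median added the sum reads 27.6 kcal/mol and misses by 0.7 kcal/mol: within the allowance; the allowance is the greater distance from the median to an end of the span, so a step past the end nearer the median may still lie within it.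

The 71 steps counted include this step.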